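`C[C:2](C)=[N+:5]=[N-:1].C[C:3](C1CCC1)=[CH2:7]`

Notes on a diazo addition, for later. C2 carries two methyl groups and is double-bonded to N5, with N1 as the terminal atom of the diazo unit. On the other partner, C3 carries a methyl group and a cyclobutyl ring, and C7 is a bare methylene end. The step as drawn: `C[C:2](C)=[N+:5]=[N-:1].C[C:3](C1CCC1)=[CH2:7]>>C[C:2]1(C)[N:5]=[N:1][CH2:7][C@@:3]1(C)C1CCC1`.

As drawn, from left to right, this step is a 1,3-dipolar cycloaddition of a diazo compound to an alkene.

Two bonds form, C2-C3 and N1-C7. C3-C7 drops to a single bond, and C2-N5 drops to a single bond. The product holds a five-membered ring with both nitrogens in it. Neither C2 nor C3 carries a hydrogen there, and the two sit side by side in the ring.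

How high should the climb be from these structures alone? The forecaster reasoned that the groups on C2 and C3 would get in each other's way as that bond forms. It judged that this should raise the barrier. The forecaster assumed that the alkene would be plain, and that no strong pairing of the two partners would pull the barrier down. It expected the cyclobutyl group to add a slight extra cost. The barrier was expected to sit clearly above that of a simple diazo compound adding to an open alkene. The forecaster reasoned that turning two pi bonds into two new single bonds should release plenty of energy. It expected the neighbouring substituted carbons and the new ring to give back a noticeable part of that gain. The forecaster concluded that the reaction energy would be strongly negative without being exceptional.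

Time to see what the climb comes to. Here the level is ωB97M-V/def2-TZVP//B3LYP-D3(BJ)/def2-SVP in the gas phase, energies are told in electronic energy and a barrier is measured from the separated molecules, save where something else is named. The calculation gives a barrier that comes to 17.9 kcal/mol in electronic energy above the separated molecules at ωB97M-V/def2-TZVP//B3LYP-D3(BJ)/def2-SVP in the gas phase. The blind forecast of 26.0 kcal/mol for the barrier in electronic energy above the separated molecules at ωB97M-V/def2-TZVP//B3LYP-D3(BJ)/def2-SVP in the gas phase came out 8.1 kcal/mol too high.

That count starts from two molecules with nothing between them. The other place to start is the complex at the reactant end of the path. From that minimum the saddle point stands at a barrier that comes to 21.5 kcal/mol in electronic energy above the complex of the two partners at ωB97M-V/def2-TZVP//B3LYP-D3(BJ)/def2-SVP in the gas phase. The level that made the geometries has its own gap between the two zeros. Counted from the complex of the two partners the barrier in electronic energy at B3LYP-D3(BJ)/def2-SVP in the gas phase is 5.1 kcal/mol higher than counted from the separated molecules. One caution: in a basis of this size each partner borrows the other's basis functions once the two are close, which lowers the complex and the transition state by a few kcal/mol against the separated molecules (basis-set superposition).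

Next comes the level of theory, with the structures left untouched. Keeping the structures of the saddle point and of the minima on both sides as B3LYP-D3(BJ)/def2-SVP gave them, the barrier in electronic energy above the separated molecules in the gas phase is 14.1 kcal/mol at B3LYP-D3(BJ)/def2-SVP, 13.0 kcal/mol at B3LYP-D3(BJ)/6-31G(d), 17.1 kcal/mol at ωB97X-D/def2-SVP, 19.8 kcal/mol at ωB97X-D/def2-TZVP and 17.9 kcal/mol at ωB97M-V/def2-TZVP. The same list can be read as shifts from the starting level. Staying with the same functional, in electronic energy in the gas phase, the change from B3LYP-D3(BJ)/def2-SVP to B3LYP-D3(BJ)/6-31G(d)//B3LYP-D3(BJ)/def2-SVP lowers the barrier, counted from the separated molecules, by 1.1 kcal/mol. Switching functional, in electronic energy in the gas phase, the change from B3LYP-D3(BJ)/def2-SVP to ωB97X-D/def2-SVP//B3LYP-D3(BJ)/def2-SVP raises the barrier, counted from the separated molecules, by 3.0 kcal/mol. With that functional and the other basis, in electronic energy in the gas phase, the change from B3LYP-D3(BJ)/def2-SVP to ωB97X-D/def2-TZVP//B3LYP-D3(BJ)/def2-SVP raises the barrier, counted from the separated molecules, by 5.7 kcal/mol.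

Where does the step lead? The step shows a -35.7 kcal/mol reaction energy in electronic energy between the minima at the two ends of the path at ωB97M-V/def2-TZVP//B3LYP-D3(BJ)/def2-SVP in the gas phase. It also shows a -26.5 kcal/mol reaction energy in electronic energy between the minima at the two ends of the path at B3LYP-D3(BJ)/def2-SVP in the gas phase. The calculation adds a -39.4 kcal/mol reaction energy in electronic energy between the separate, relaxed molecules of the two sides at ωB97M-V/def2-TZVP//B3LYP-D3(BJ)/def2-SVP in the gas phase. As for the product side, the blind forecast of -29.0 kcal/mol for the reaction energy in electronic energy between the separate, relaxed molecules of the two sides at ωB97M-V/def2-TZVP//B3LYP-D3(BJ)/def2-SVP in the gas phase came out 10.4 kcal/mol too high.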